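Start with what sits on the reacting atoms in `c1ccc([N-:3][N+:1]#[CH:5])cc1.CS[C:9]#[CH:4]>>CS[c:9]1[cH:5][n:1][n:3](-c2ccccc2)[cH:4]1`. The step drawn here, read from left to right, is a 1,3-dipolar cycloaddition of a nitrile imine to an alkyne. In the nitrile imine `[CH:5]#[N+:1][N-:3]c1ccccc1`, a phenyl ring is bonded to N3, which carries the formal negative charge. N3 is joined to N1, which carries the formal positive charge, and N1 is triply bonded to C5, a carbon that bears one hydrogen and no other group. The alkyne `[CH:4]#[C:9]SC` has a methylthio group on C9, with the sulfur bonded directly to that carbon, and one hydrogen on C4, the other end of the triple bond. Two bonds form. C5-C9 joins the hydrogen-bearing carbon of the nitrile imine to the sulfur-bearing carbon of the alkyne, and N3-C4 joins the phenyl-bearing nitrogen to the hydrogen-bearing carbon of the alkyne. C5-N1 and C9-C4, both drawn triple in the reactants, are ring bonds in the product. The product `CS[c:9]1[cH:5][n:1][n:3](-c2ccccc2)[cH:4]1` is a five-membered ring in which C9 stands between C5 and C4, and N1 and N3 are neighbours. The zero of every barrier is the separated molecules; a solvent model enters by single points alone, on the geometries optimised in the gas phase; the level is B3LYP-D3(BJ)/def2-SVP throughout, and the kind of energy is electronic. This step's barrier is 4.0 kcal/mol in the gas phase and 5.6 kcal/mol in a conductor-like polarizable continuum model of acetonitrile; the shift with the change of medium is +1.6 kcal/mol. Among the steps counted for the class, 341 in all, the median of the shifts is +2.1 kcal/mol, and +1.3 kcal/mol to +3.1 kcal/mol is the span of eight in ten; this step belongs to those counted and lies within that span. If a further step of this class is in question, its barrier in the gas phase plus 2.1 kcal/mol stands for the one in the conductor-like model of acetonitrile, plus or minus 1.0 kcal/mol, the farthest that the span runs from its median; what the margin covers is the shift's spread among the counted steps, not a model's error. Worked through for this step, 4.0 kcal/mol plus 2.1 kcal/mol equals 6.1 kcal/mol; in the conductor-like model of acetonitrile the calculation finds 5.6 kcal/mol, and that leaves 0.5 kcal/mol, inside the margin; had nothing been added, 1.6 kcal/mol would lie between the two.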